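What could the forecaster see? Only the drawn structures, the list of bonds that change, and the question. No length, no bond order and no energy of the calculation was at hand.

What do the structures say by themselves? The reactants are `[H]/N=[CH:2]\[C:4](=N\[H])[NH2:1]` and `CC[C:9]#[N:7]`, and the products are `N=[C:4]=[NH:1]` and `[H]/N=[CH:2]\[C:9](CC)=[N:7]/[H]`. In the first reactant C2 is bonded to C4, and N1 on C4 carries H1. In the second reactant C9 is triply bonded to N7 and carries an ethyl group. Between reactants and products C9-C2 forms and N7-H1 forms. C4-C2 breaks and N1-H1 breaks. The reacting atoms N1, H1, N7, C9, C2 and C4 form a ring of six atoms at the transition state.

How high did the forecaster think the barrier would be? The forecaster reasoned that a sigma bond between two trigonal carbons has to be given up. It reasoned that the amidine unit would lose its stabilisation and leave as a cumulated product of greater energy. The forecaster argued that the nitrile would have to bend away from linearity to take up both a carbon and a hydrogen. In the forecaster's view the ethyl group would give the nitrile no electronic help. The forecaster thought C2 a poor migrating group, since it was thought to have no lone pair to offer. From all this a high barrier was expected.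

What look did it give the transition state? The forecaster judged that the saddle point should be shifted toward the products. It reasoned that C4-C2 should therefore be strongly stretched there, and that C9-C2 should be fairly advanced. The transfer of H1 to N7 was expected to have come a good distance as well.

Bond orders (Wiberg, IAO basis) and IAO charges are ours, at B3LYP-D3(BJ)/def2-SVP on the geometries of the RGD1 data set. The saddle point and the energies are that set's own: electronic energies at B3LYP-D3/TZVP in the gas phase, each side as the set optimised it, each molecule on its own. The set assigned the saddle point to this reaction with a trained classifier, and it reports no path followed from it at a DFT level.

How long is the new carbon-carbon contact? The optimised saddle point has C9-C2 at 1.90 Å at the transition state. On this distance, the forecast of 1.85 Å for C9-C2 was 0.05 Å too short, which counts as a hit.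

And the carbon-carbon bond that is given up? The same structure shows C4-C2 at 1.78 Å. The forecast of 2.10 Å for C4-C2 was 0.32 Å too long.

Where does H1 sit? The geometry places N7-H1 at 1.06 Å and N1-H1 at 1.94 Å. The bond orders speak to the same atoms: the bond order of C9-C2 at the transition state, 0.47, is smaller than that of N7-H1, 0.78, and the bond order of C4-C2 at the transition state, 0.57, is larger than that of N1-H1, 0.11.

How far has each bond come? For the two bonds to hydrogen, N7-H1 has made 85% of its change in bond order at the transition state, and N1-H1 has made 88% of its change in bond order. For the two bonds at C2, C9-C2 has made 47% of its change in bond order, and C4-C2 has made 42% of its change in bond order. Over all four, the four forming and breaking bonds have made 66% of their change in bond order on average. The spread among them is expressed by a synchronicity of 0.78 at the transition state. As to the position of the saddle point between the two sides, the blind forecast that the transition state would be late holds: the saddle point is late.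

What are the energies? Between the two sides the data set finds a 13.6 kcal/mol reaction energy. For the back reaction there is a 64.0 kcal/mol reverse barrier above the separate products. In the forward direction the calculation gives a barrier above the separate reactants that comes to 77.6 kcal/mol. Against that height, the blind forecast of 70.0 kcal/mol for the barrier was 7.6 kcal/mol too low.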